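I begin with what the forecaster had in front of it. It had the structures, the bonds that change, the level and the medium. It had no number from the calculation. I take the same seat and start from the drawing. Here is the step: `O=C([C@H]1C[C@@H:4]2[C:5](=O)[O:8][C@H:2]1[CH:7]=[CH:9]2)C(F)(F)F>>O=[C:5]=[O:8].O=C([C@H]1C[CH:4]=[CH:9][CH:7]=[CH:2]1)C(F)(F)F`. The step drawn here, read from left to right, is a retro-Diels-Alder loss of carbon dioxide from the bicyclic adduct of a 2-pyrone and an alkene.

I read the reactant first. It is a bicyclic cage with two bridgehead carbons, C2 and C4. Three bridges join them. One bridge is the lactone: C4 carries the carbonyl carbon C5, and C2 carries the ring oxygen O8. The second bridge is the alkene, C7 on the side of C2 and C9 on the side of C4. The third bridge is a saturated pair of carbons: a methylene next to C4, and next to C2 a ring carbon that bears the trifluoroacetyl group.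

Now the bookkeeping. Two bonds break, C4-C5 and C2-O8. That takes the lactone bridge out as carbon dioxide, `O=[C:5]=[O:8]`. O8-C5 rises to a double bond. What remains is a six-membered ring with two double bonds, `O=C([C@@H]1[CH:2]=[CH:7][CH:9]=[CH:4]C1)C(F)(F)F`. C4-C9 and C7-C2 each rise to a double bond. C9-C7 drops to a single bond. The trifluoroacetyl group stays on its ring carbon. I commit to that and move on.

What about the height of the barrier? The forecaster reasoned that two sigma bonds would have to stretch before the pi system reorganised. It expected a real climb on that account. The forecaster judged that the trifluoroacetyl group would stand out of conjugation with the reacting framework. It expected that group to shift the barrier only slightly.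

What about the distances? The forecaster reasoned that C2-O8 would be the weaker and more polar of the two bonds. It expected that bond to stretch well past its reactant length. The forecaster reasoned that a carbon-carbon bond would elongate further before losing its bonding. It expected C4-C5 to lag somewhat and to sit at the greater distance.

What about the look of the saddle point? The forecaster expected both distances to lie beyond the reactant bonds and short of full separation. It expected the diene to be only partly formed. The forecaster concluded that the transition state would be central along the path.

Now I turn to the calculation. Unless something else is named, barriers are counted from the reactant at its lowest located minimum and given in electronic energy, in the gas phase, at M06-2X/def2-TZVP//B3LYP-D3(BJ)/def2-SVP. I take the two ends of the step to begin with. They come to a reaction energy of -3.9 kcal/mol in electronic energy between the separate, relaxed molecules of the two sides at M06-2X/def2-TZVP//B3LYP-D3(BJ)/def2-SVP in the gas phase.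

Next I want the climb between them. The calculation gives a 40.9 kcal/mol barrier in electronic energy above the reactant at its lowest located minimum at M06-2X/def2-TZVP//B3LYP-D3(BJ)/def2-SVP in the gas phase. The blind forecast of 34.0 kcal/mol for the barrier in electronic energy above the reactant at its lowest located minimum at M06-2X/def2-TZVP//B3LYP-D3(BJ)/def2-SVP in the gas phase was 6.9 kcal/mol too low.

Now the carbon-carbon bond. I note a C4-C5 distance of 1.53 Å at the reactant end of the path, and then a C4-C5 distance of 1.79 Å at the transition state. The forecast of 2.35 Å for C4-C5 was 0.56 Å too long.

Now the carbon-oxygen bond. The optimised structures have a C2-O8 distance of 1.44 Å at the reactant end of the path, and then a C2-O8 distance of 2.17 Å at the transition state. The forecast of 2.15 Å for C2-O8 was 0.02 Å too short, which counts as a hit.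

With the lengths settled, I move on to the bonding. The charges are IAO charges and the bond orders are of Wiberg's kind, in the IAO basis, at B3LYP-D3(BJ)/def2-SVP. The two breaking bonds carry a bond order of 0.59 for C4-C5 at the transition state and a bond order of 0.28 for C2-O8. The two diene bonds carry a bond order of 1.27 for C4-C9 and a bond order of 1.44 for C7-C2. The bond between them carries a bond order of 1.44 for C9-C7. The departing carbon dioxide unit carries a bond order of 1.50 for O8-C5.

How far along is each breaking bond? C4-C5 has made 37% of its change in bond order, and C2-O8 has made 70% of its change in bond order. Along the path C2-O8 changes before C4-C5. The pair comes with a synchronicity of 0.69 at the transition state. The path has a single stage. On average the two breaking bonds stand at 54% of their change in bond order at the transition state. The blind forecast that the transition state would be central holds: the saddle point is central.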